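In the reaction `C/[N+:3]([CH2-:7])=[CH:6]\C#N.CO[CH:4]=[CH2:8]>>CO[C@@H:4]1[CH2:7][N:3](C)[C@@H:6](C#N)[CH2:8]1`, a cyano group sits on one terminal carbon of the dipole and a methoxy group on one carbon of the alkene. The step drawn here, read from left to right, is a 1,3-dipolar cycloaddition of an azomethine ylide to an alkene. The ylide `C/[N+:3]([CH2-:7])=[CH:6]\C#N` is an open chain of three atoms: C7, N3 and C6. Its middle atom, N3, carries a methyl group and a formal positive charge and is double-bonded to C6, while C7 is a methylene end with a formal negative charge. C6 holds one hydrogen and the cyano group. In the alkene `CO[CH:4]=[CH2:8]`, C4 holds one hydrogen and the methoxy oxygen, and C8 is a methylene end. The product `CO[C@@H:4]1[CH2:7][N:3](C)[C@@H:6](C#N)[CH2:8]1` is an uncharged saturated ring of five atoms, four carbons and one nitrogen. Two bonds are new on the product side: C6-C8 forms between the cyano-bearing carbon and the methylene end of the alkene, and C7-C4 forms between the methylene end of the ylide and the methoxy-bearing carbon. No bond is gone. C8-C4 drops to a single bond, and the double bond between the nitrogen and the cyano-bearing carbon of the ylide is a single bond in the product, where N3 is an uncharged amine nitrogen. C4 and C6 are stereocentres in the product as drawn, each with one hydrogen. By reaction energy is meant the difference between the separate, relaxed molecules of the two sides; all energies are electronic energies in the gas phase; the geometries come from B3LYP-D3(BJ)/def2-SVP and stay the same at both levels. From B3LYP/def2-SVP to B3LYP-D3(BJ)/def2-SVP this step's reaction energy goes from -46.8 kcal/mol to -53.0 kcal/mol; that is a shift of -6.2 kcal/mol. Over 449 counted steps of this class, the shift has its median at -8.0 kcal/mol; -9.3 kcal/mol to -6.5 kcal/mol holds eight of ten; this step, one of those counted, lies over that span. With a further step of this class in hand, the reaction energy at B3LYP-D3(BJ)/def2-SVP is estimated as the one at B3LYP/def2-SVP less 8.0 kcal/mol, allowing 1.5 kcal/mol, as far as that span reaches from the median; such a margin covers the move from one level to the other and says nothing of the error left at the second. This step by the rule: -46.8 kcal/mol less 8.0 kcal/mol comes to -54.8 kcal/mol; the value computed at B3LYP-D3(BJ)/def2-SVP is -53.0 kcal/mol; the difference, 1.8 kcal/mol, is outside the margin. This step's reaction energy is better taken from ωB97M-V/def2-TZVP, which on the same geometries gives -61.3 kcal/mol.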